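`C[C:1](C)=[CH:9]C1CC1.C[C:8](=[O:7])[O:3][OH:10]>>C[C:1]1(C)[C@@H:9](C2CC2)[O:10]1.C[C:8]([OH:7])=[O:3]`

`C[C:1](C)=[CH:9]OC(F)(F)F.C[C:8](=[O:7])[O:3][OH:10]>>C[C:1]1(C)[C@H:9](OC(F)(F)F)[O:10]1.C[C:8]([OH:7])=[O:3]`

As drawn, from left to right, either reaction is an epoxidation of an alkene by a peracid (the Prilezhaev reaction).

One group is swapped between the two structures, the substituent on C9: a cyclopropyl ring, bound through a ring carbon, in the cyclopropyl member, and in the trifluoromethoxy member an oxygen carrying a carbon with three fluorines, bound to C9 through that oxygen. Everything else is shared. The alkene bond is C1-C9. C1 carries two methyl groups; C9 carries one hydrogen and the swapped group. That group therefore sits directly on a reacting atom, one that gains a bond to oxygen, and next to C1. The partner in both members is peracetic acid: a methyl group on the carbonyl carbon C8, the carbonyl oxygen O7, then the peroxide chain through O3 to O10, which ends in H10. C1-O10, C9-O10 and H10-O7 form; O10-O3 and O10-H10 break. C1-C9 drops to a single bond. C8-O7 drops to a single bond, and O3-C8 rises to a double bond. Each member gives an epoxide, a three-membered ring of two carbons and one oxygen, plus acetic acid. In that acid, the former H10 sits on O7, and O3 is the carbonyl oxygen.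

A barrier means, for both members, the height above the separated molecules; at 1.0 kcal/mol or less a gap counts as too close to call; one set of geometries, from B3LYP-D3(BJ)/def2-SVP, serves both levels; electronic energy and the gas phase hold for every barrier here. The cyclopropyl member's barrier stands at 7.7 kcal/mol and the trifluoromethoxy member's at 10.4 kcal/mol at B3LYP-D3(BJ)/def2-SVP; the cyclopropyl member's is the lower by 2.7 kcal/mol. At B3LYP-D3(BJ)/def2-TZVP one finds a barrier of 8.8 kcal/mol for the cyclopropyl member and of 13.2 kcal/mol for the trifluoromethoxy member: the two lie 4.4 kcal/mol apart, and the cyclopropyl member has the lower barrier. With the change of level the cyclopropyl member's barrier moves by +1.1 kcal/mol and the trifluoromethoxy member's by +2.8 kcal/mol; the trifluoromethoxy member's barrier less the cyclopropyl member's makes a gap of +2.7 kcal/mol before the change and of +4.4 kcal/mol after, a move of 1.7 kcal/mol. Among 551 counted pairs that 404 reactions of the class form, the sizes of the moves have these medians: 1.8 kcal/mol for a barrier, 0.5 kcal/mol for a gap; for eight of ten gaps the move is 1.0 kcal/mol or less; 390 of the pairs have a gap that is called at B3LYP-D3(BJ)/def2-SVP: at B3LYP-D3(BJ)/def2-TZVP the order is kept in 355 of these, turned round in none and too close to call in 35; this pair is among those counted. For a further pair of this class, the gap at B3LYP-D3(BJ)/def2-SVP carries over to B3LYP-D3(BJ)/def2-TZVP as it is, within 1.0 kcal/mol in eight cases of ten; a barrier by itself moves by 1.8 kcal/mol in the median, at least twice as far as a gap (0.5 kcal/mol); how true either level is lies outside these numbers. The gap of this pair moves by 1.7 kcal/mol, which lies beyond the 1.0 kcal/mol of eight in ten; the order of the two holds, with the cyclopropyl member the lower at B3LYP-D3(BJ)/def2-SVP as at B3LYP-D3(BJ)/def2-TZVP.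

How often such an estimate holds was counted on some computed cases of the class; for further cases it may hold less often.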